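`C[C@@H:7]1[CH:9]=[C:1](C(F)(F)F)[CH2:6][N:2]=[N:4]1`

The reactant ring has six members, and two of them are neighbouring nitrogen atoms joined by a double bond. A methyl group sits on C7, a stereocentre as drawn, which is bonded to N4. The trifluoromethyl group sits on C1, which shares the ring's carbon-carbon double bond with C9 and is bonded to C6, the methylene carbon attached to N2. Neither group stands on a nitrogen atom. The step as drawn is `C[C@@H:7]1[CH:9]=[C:1](C(F)(F)F)[CH2:6][N:2]=[N:4]1>>C/[CH:7]=[CH:9]/[C:1](C(F)(F)F)=[CH2:6].[N:2]#[N:4]`. As drawn, from left to right, this step is a retro-Diels-Alder loss of dinitrogen from a 3,6-dihydropyridazine to a diene.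

Read from the two sides, C7-N4 and C6-N2 break. C7-C9 and C1-C6 rise to double bonds, C9-C1 drops to a single bond, and N2-N4 rises to a triple bond. The diene has C7 and C6 at its two ends, and the trifluoromethyl group stays on C1, an inner carbon. The forecaster reasoned that the change from the nitrogen-nitrogen double bond to dinitrogen would be favourable enough to hold the barrier under that of an all-carbon analogue. The forecaster expected the products to lie below the reactant because dinitrogen would leave as a very stable fragment and a conjugated diene would replace two weak carbon-nitrogen single bonds.

Throughout, barriers are counted from the reactant at its lowest located minimum; unless something else is named they are given in electronic energy, in the gas phase, at ωB97M-V/def2-TZVP//B3LYP-D3(BJ)/def2-SVP. The calculation gives an 11.9 kcal/mol barrier in electronic energy above the reactant at its lowest located minimum at ωB97M-V/def2-TZVP//B3LYP-D3(BJ)/def2-SVP in the gas phase. The blind forecast of 24.0 kcal/mol for the barrier in electronic energy above the reactant at its lowest located minimum at ωB97M-V/def2-TZVP//B3LYP-D3(BJ)/def2-SVP in the gas phase lies 12.1 kcal/mol over the calculated value. The path itself has a reactant end, and that minimum is a starting point of its own. That count yields an 11.9 kcal/mol barrier in electronic energy above the minimum at the reactant end of the path at ωB97M-V/def2-TZVP//B3LYP-D3(BJ)/def2-SVP in the gas phase.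

The geometries can stay while the energy method is exchanged; then the barrier in electronic energy above the reactant at its lowest located minimum in the gas phase, always with the saddle point and the minima on both sides as optimised at B3LYP-D3(BJ)/def2-SVP, comes to 8.7 kcal/mol at B3LYP-D3(BJ)/def2-SVP, 7.9 kcal/mol at B3LYP-D3(BJ)/6-31G(d), 7.0 kcal/mol at B3LYP-D3(BJ)/def2-TZVP and 11.9 kcal/mol at ωB97M-V/def2-TZVP. Taken against the level of the geometries, in electronic energy in the gas phase, the change from B3LYP-D3(BJ)/def2-SVP to B3LYP-D3(BJ)/6-31G(d)//B3LYP-D3(BJ)/def2-SVP moves the barrier, counted from the reactant at its lowest located minimum, by 0.7 kcal/mol, which counts as about the same. Beside that, in electronic energy in the gas phase, the change from B3LYP-D3(BJ)/def2-SVP to B3LYP-D3(BJ)/def2-TZVP//B3LYP-D3(BJ)/def2-SVP lowers the barrier, counted from the reactant at its lowest located minimum, by 1.6 kcal/mol.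

Solvent models enter last, two for each of two solvents. For the first comparison, going from the gas phase to a conductor-like polarizable continuum model of acetonitrile at B3LYP-D3(BJ)/def2-SVP, in electronic energy, raises the barrier, counted from the reactant at its lowest located minimum, by 1.6 kcal/mol. With the other model of that solvent, going from the gas phase to the SMD (solvation model based on density) continuum model of acetonitrile at B3LYP-D3(BJ)/def2-SVP, in electronic energy, raises the barrier, counted from the reactant at its lowest located minimum, by 2.2 kcal/mol. Turning to the second solvent, going from the gas phase to a conductor-like polarizable continuum model of toluene at B3LYP-D3(BJ)/def2-SVP, in electronic energy, moves the barrier, counted from the reactant at its lowest located minimum, by 0.9 kcal/mol, which counts as about the same. With its other model, going from the gas phase to the SMD (solvation model based on density) continuum model of toluene at B3LYP-D3(BJ)/def2-SVP, in electronic energy, raises the barrier, counted from the reactant at its lowest located minimum, by 1.2 kcal/mol.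

What remains is where the step leads. The path closes with a -35.7 kcal/mol reaction energy in electronic energy between the minima at the two ends of the path at ωB97M-V/def2-TZVP//B3LYP-D3(BJ)/def2-SVP in the gas phase. The same two ends also come to a -31.5 kcal/mol reaction energy in electronic energy between the minima at the two ends of the path at B3LYP-D3(BJ)/def2-SVP in the gas phase. Beside these stands a -35.5 kcal/mol reaction energy in electronic energy between the separate, relaxed molecules of the two sides at ωB97M-V/def2-TZVP//B3LYP-D3(BJ)/def2-SVP in the gas phase. As for the overall energy of the change, the blind forecast of -42.0 kcal/mol for the reaction energy in electronic energy between the separate, relaxed molecules of the two sides at ωB97M-V/def2-TZVP//B3LYP-D3(BJ)/def2-SVP in the gas phase lies 6.5 kcal/mol under the calculated value.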